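A: Begin with what the forecaster could see: the structures, the bonds that change, the level and the medium. It saw no number of the calculation, so every length and energy it named came from reading the drawing.

B: Then give me the drawing.

A: The step is `Brc1ccc([C@H:3]([CH2:6][CH:1]=[CH2:9])[CH:2]=[CH2:5])cc1>>Brc1ccc(/[CH:3]=[CH:2]/[CH2:5][CH2:9][CH:1]=[CH2:6])cc1`.

B: What kind of step is that?

A: The step drawn here, read from left to right, is a Cope rearrangement.

B: Which bonds are involved?

A: C6-C3 breaks and C9-C5 forms. C3-C2 rises to a double bond, and so does C1-C6. C9-C1 drops to a single bond, and so does C2-C5. The bromophenyl group stands on C3, one end of the breaking bond, and in the product that group stands on a double bond.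

B: What did the forecaster make of that aryl group?

A: The forecaster reasoned that the aryl group on C3 should push the transition state toward the bond-breaking extreme. It expected C6-C3 to be well stretched at the saddle point. It also expected two unequal partial bonds with C6-C3 the longer of them.

B: And the position of the saddle point along the path?

A: The forecaster argued that conjugation of the new double bond with the ring should place the product below the reactant. It reasoned that a downhill step should reach its transition state before the midpoint. It concluded that the transition state should be early.

B: How did it get to a barrier?

A: The forecaster took the unsubstituted parent step as its reference. It reasoned that the aryl group should weaken the breaking bond and stabilize the delocalized transition state. It concluded that the barrier should lie under that of the parent.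

B: Let us go to the calculation, geometry before energy. What does the path look like?

A: The path runs in one stage. The reacting atoms form a ring of six atoms at the saddle point, and that ring is a chair, with its atoms lying roughly as in the chair form of cyclohexane.

B: Take the breaking bond.

A: The path opens with C6-C3 measuring 1.55 Å at the reactant end of the path. The calculation then has C6-C3 measuring 2.12 Å at the transition state. The forecast of 2.22 Å for C6-C3 is 0.10 Å longer than the calculated value and counts as a hit.

B: And the new bond?

A: The path closes with C9-C5 measuring 1.55 Å at the product end of the path. Between the two ends stands C9-C5 measuring 2.20 Å at the transition state. The forecast of 1.98 Å for C9-C5 is 0.22 Å shorter than the calculated value.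

B: Set the two side by side for me.

A: C6-C3 at the transition state, 2.12 Å, is shorter than C9-C5, 2.20 Å. The blind forecast that C6-C3 would be the longer of the two does not hold.

B: Now the energies. What do they refer to?

A: For the energies, what follows is free energy (low modes after Grimme, 1 atm) at ωB97M-V/def2-TZVP on geometries from B3LYP-D3(BJ)/def2-SVP in the gas phase, with each barrier counted from the minimum at the reactant end of the path, wherever nothing else is named.

B: What does the whole step give?

A: The step carries a -3.5 kcal/mol reaction energy at ωB97M-V/def2-TZVP//B3LYP-D3(BJ)/def2-SVP in the gas phase, in free energy (low modes after Grimme, 1 atm), between the minima at the two ends of the path.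

B: How high is the barrier, and how much does it depend on the functional and basis set?

A: Keeping the structures of the saddle point and of the minima on both sides as B3LYP-D3(BJ)/def2-SVP gave them, the barrier in free energy (low modes after Grimme, 1 atm) above the minimum at the reactant end of the path in the gas phase is 27.9 kcal/mol at B3LYP-D3(BJ)/def2-SVP, 27.1 kcal/mol at B3LYP-D3(BJ)/6-31G(d), 35.6 kcal/mol at ωB97X-D/def2-SVP, 35.5 kcal/mol at ωB97X-D/def2-TZVP and 35.4 kcal/mol at ωB97M-V/def2-TZVP. The blind forecast of 31.0 kcal/mol for the barrier in free energy (low modes after Grimme, 1 atm) above the minimum at the reactant end of the path at ωB97M-V/def2-TZVP//B3LYP-D3(BJ)/def2-SVP in the gas phase lies 4.4 kcal/mol under the calculated value.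

B: I want to look at the electrons next. Define your terms.

A: By bond order is meant the Wiberg bond order in the IAO basis, by charge the IAO charge, at B3LYP-D3(BJ)/def2-SVP.

B: Where do the charges go on the two carbons of the breaking bond?

A: The aryl-bearing carbon has a charge of -0.09 e on C3 at the reactant end of the path and a charge of -0.12 e on C3 at the transition state. Its partner has a charge of -0.23 e on C6 at the reactant end of the path and a charge of -0.25 e on C6 at the transition state.

B: What about the six bonds of the ring at the saddle point?

A: The two bonds drawn as forming and breaking carry a bond order of 0.39 for C9-C5 and a bond order of 0.44 for C6-C3. The two former double bonds have a bond order of 1.49 for C9-C1 and a bond order of 1.52 for C2-C5. The two bonds that end up double have a bond order of 1.42 for C1-C6 and a bond order of 1.36 for C3-C2.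

B: How far has each of the drawn bonds come?

A: C9-C5 stands at 39% of its change in bond order, and C6-C3 stands at 54% of its change in bond order. On average the two forming and breaking bonds stand at 47% of their change in bond order.

B: Where does that place the saddle point along the path?

A: The blind forecast that the transition state would be early does not hold: the saddle point is central.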